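`CC(=O)[C:4]1=[CH:2][C@@H:1]2CC[C@H:5]1[C:8]2=[O:9]`

What happens to C1-C8 and C5-C8, and which bonds are made, in `CC(=O)[C:4]1=[CH:2][C@@H:1]2CC[C@H:5]1[C:8]2=[O:9]>>CC(=O)[C:4]1=[CH:5]CC[CH:1]=[CH:2]1.[C-:8]#[O+:9]`?

The step drawn here, read from left to right, is a cheletropic loss of carbon monoxide from a cyclic ketone to a diene.

What is the starting molecule? `CC(=O)[C:4]1=[CH:2][C@@H:1]2CC[C@H:5]1[C:8]2=[O:9]` is a bridged bicyclic ketone. A six-membered ring runs through C1, C2, C4, C5 and two methylene carbons, and the carbonyl carbon C8 spans C1 and C5 as a bridge of one atom. C2 and C4 share a double bond. C4 bears an acetyl group and C2 one hydrogen.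

Which bonds go? C1-C8 and C5-C8 break, both at C8, and the drawing shows no bond forming between atoms that were unbonded. C8 leaves with O9 as carbon monoxide, `[C-:8]#[O+:9]`, drawn with a triple bond, a negative charge on C8 and a positive charge on O9.

What becomes of the six-membered ring? It is `CC(=O)[C:4]1=[CH:5]CC[CH:1]=[CH:2]1`, with two conjugated double bonds. C1-C2 rises to a double bond, C4-C5 rises to a double bond, and C2-C4 drops to a single bond. C1 and C5, each with one hydrogen, are stereocentres in the ketone and doubly bonded carbons in the diene.

The zero of every barrier is the reactant at its lowest located minimum; the geometries are those optimised in the gas phase, and a solvent model enters by single-point energies on them; one level serves throughout, B3LYP-D3(BJ)/def2-SVP, and the energies are electronic.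

From the gas phase to a conductor-like polarizable continuum model of toluene this step's barrier goes from 32.7 kcal/mol to 33.7 kcal/mol: a change of +1.0 kcal/mol.

Across the 453 steps counted in this class, the barrier shifts by a median of +1.1 kcal/mol, in eight of ten steps by +0.6 kcal/mol to +1.4 kcal/mol; this step is one of the counted; it lies within that span.

When a further step of the class is taken up, the barrier in the conductor-like model of toluene is estimated as the one in the gas phase plus 1.1 kcal/mol; the margin on that is 0.5 kcal/mol (so far does the span reach from its median); the margin is as wide as the shift scatters in the class and says nothing of a model's accuracy.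

Carried out on this step, the rule gives 32.7 kcal/mol plus 1.1 kcal/mol, that is 33.8 kcal/mol; in the conductor-like model of toluene the calculation finds 33.7 kcal/mol, so that 0.1 kcal/mol lies between the two, inside the margin; the barrier in the gas phase, left as it is, lies 1.0 kcal/mol from the value computed in the conductor-like model of toluene.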